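Groups at the reacting carbons, read off the drawing: `C[CH:8]=[N+:6]=[N-:4].CC[CH:9]=[S:3]>>CC[C@H:9]1[N:4]=[N:6][C@@H:8](C)[S:3]1` has a methyl group and one hydrogen on C8 of diazoethane, and an ethyl group and one hydrogen on C9 of propanethial. The step drawn here, read from left to right, is a 1,3-dipolar cycloaddition of a diazo compound to a thiocarbonyl group. In the diazo compound the chain of atoms runs C8, N6, N4, with a formal plus charge on N6 and a formal minus charge on N4. Propanethial ends in S3, doubly bonded to C9. The product side holds one neutral molecule, a ring of five atoms: S3, C8, N6, N4, C9 in that order. Two bonds form, C8-S3 and N4-C9. C8-N6 drops to a single bond, and S3-C9 drops to a single bond as well. The two ring nitrogens carry a double bond between them. C8 and C9 are ring carbons in the product, each a stereocentre drawn with a set configuration. Reaction energies are differences between the separate, relaxed molecules of the two sides; the comparison is of electronic energies in the gas phase; one set of geometries, optimised at B3LYP-D3(BJ)/def2-SVP, serves both levels. At M06-2X/def2-TZVP this step's reaction energy is -39.2 kcal/mol; at ωB97M-V/def2-TZVP it is -41.9 kcal/mol, a shift of -2.7 kcal/mol. Over 71 counted steps of this class, the shift has a median of -3.3 kcal/mol, eight of ten from -4.0 kcal/mol to -2.6 kcal/mol; this step is among those counted and lies inside that span. On a further step of the class, the estimate of the reaction energy at ωB97M-V/def2-TZVP is the value at M06-2X/def2-TZVP less 3.3 kcal/mol; the margin is 0.7 kcal/mol (how far the span above reaches from its median); such a margin covers the move from one level to the other and says nothing of the error left at the second. For this step the rule yields -39.2 kcal/mol less 3.3 kcal/mol, that is -42.5 kcal/mol; the value computed at ωB97M-V/def2-TZVP is -41.9 kcal/mol, 0.6 kcal/mol away, inside the margin.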